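Start with what is on the page: a pyridine ring with an azide group on the carbon next to the ring nitrogen, and a para-bromophenyl group on the ring carbon para to that same nitrogen. The step as drawn is `Brc1ccc(-c2cc[n:6][c:7]([N:3]=[N+:5]=[N-:9])c2)cc1>>Brc1ccc(-c2cc[n:6]3[n:9][n:5][n:3][c:7]3c2)cc1`. In the labels, N6 is the ring nitrogen and C7 is the carbon beside it. C7 carries the azide through N3, then comes the central nitrogen N5, then the terminal nitrogen N9. As drawn, N5 bears a formal plus charge and N9 a formal minus charge. N6 bears no substituent: it has just its two ring neighbours, C7 and a ring carbon with one hydrogen. On its other side C7 has a ring carbon with one hydrogen, and the next carbon along carries the aryl group. The bromine stands on the phenyl ring para to the link between the two rings. None of these aryl atoms carries a label, and nothing on that side changes its connections from left to right.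

Now the right-hand side. Nothing leaves and nothing comes in, so the product is an isomer of the starting azide. One new connection appears: N6-N9 forms, tying the end of the azide chain back to the ring nitrogen. The atoms N6, N9, N5, N3 and C7 now make a five-membered ring of four nitrogens and one carbon, a tetrazole, and it shares N6 and C7 with the six-membered ring. The formal charges on N5 and N9 are gone in the drawn product. The bromophenyl group stays on its carbon. How high is the pass between these two structures?

Each number in a solvent rests on single points at the gas-phase geometries, in electronic energy at B3LYP-D3(BJ)/def2-SVP, and is set against the gas phase; the barrier is counted from the minimum at the reactant end of the path; up to 0.5 kcal/mol counts as about the same. For this ring closure, the calculation gives a barrier of 20.7 kcal/mol in the gas phase. For acetonitrile, the conductor-like model lowers the barrier by 1.5 kcal/mol; SMD lowers it by 2.3 kcal/mol. For toluene, the conductor-like model lowers the barrier by 0.8 kcal/mol; SMD lowers it by 1.5 kcal/mol. In the conductor-like model the barrier comes out 0.7 kcal/mol lower in acetonitrile than in toluene. The charges are IAO charges. The labelled atoms are the ring nitrogen N6, the ring carbon C7 and the three azide nitrogens N3, N5 and N9; at them N6-N9 forms, C7-N3 gains double-bond character, and N5-N9 also changes its bond order. Signs aside, the labelled atoms bear 0.37 e less charge at the transition state than at the reactant end of the path. Of every 100 steps computed alike whose labelled atoms bear over 0.10 e less charge, signs aside, at the transition state, acetonitrile in the conductor-like model lowers the barrier in 31, leaves it about the same in 35 and raises it in 34: this step is one of the 31 with the lower barrier; in SMD acetonitrile lowers this step's barrier.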